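Notes to self, on what "the barrier" means for one saddle point.

The step as drawn: `C/[C:1]([CH3:7])=[CH:3]/[N-:5][N+:4]#[C:6]C(F)(F)F>>C[C:1](=[CH2:7])/[CH:3]=[N:5]\[N:4]=[CH:6]\C(F)(F)F`. On the left, C6 carries the trifluoromethyl group and is bonded to N4, which bears the formal positive charge. N5, also bonded to N4, bears the formal negative charge and is bonded to C3. C3 has one hydrogen and a double bond to C1. C1 holds two methyl groups, and one of them is C7, the carbon with H7 on it. On the right, the former H7 is bonded to C6, which still carries its trifluoromethyl group. Reading across, H7-C7 breaks and H7-C6 forms. C7-C1 rises to a double bond, C3-N5 rises to a double bond, C1-C3 drops to a single bond, and N4-C6 drops from a triple to a double bond.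

The step drawn here, read from left to right, is a [1,6] shift of hydrogen from a methyl group, cis to the dipole on the far carbon of the vinyl group, to the nitrile carbon of an N-vinyl nitrile imine, giving an azine. This shift is one of two rival steps of this nitrile imine, and this calculation does not show it to beat the other, ring closure to a 4H-pyrazole.

So what is open? How high is the saddle point, how far does that number move with the kind of energy and with the level, and where does the step end?

For the numbers, the level is ωB97M-V/def2-TZVP//B3LYP-D3(BJ)/def2-SVP in the gas phase, the energies are given in electronic energy and a barrier is counted from the reactant at its lowest located minimum, unless something else is named. The calculation assigns the step a 27.8 kcal/mol barrier at ωB97M-V/def2-TZVP//B3LYP-D3(BJ)/def2-SVP in the gas phase, in electronic energy, above the reactant at its lowest located minimum.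

What does zero-point energy do to that number? The same saddle point now carries a 24.9 kcal/mol barrier at ωB97M-V/def2-TZVP//B3LYP-D3(BJ)/def2-SVP in the gas phase, in electronic energy with zero-point energy, above the reactant at its lowest located minimum.

Enthalpy is the next kind to look at. The enthalpy of activation is the heat content of the transition state minus that of the reactant, at constant pressure and with the thermal terms included. Here the step has a 24.2 kcal/mol barrier at ωB97M-V/def2-TZVP//B3LYP-D3(BJ)/def2-SVP in the gas phase, in enthalpy, above the reactant at its lowest located minimum.

The harmonic treatment gives a 25.8 kcal/mol barrier at ωB97M-V/def2-TZVP//B3LYP-D3(BJ)/def2-SVP in the gas phase, in free energy (harmonic, 1 atm), above the reactant at its lowest located minimum. With the other standard state, the step has a 25.8 kcal/mol barrier at ωB97M-V/def2-TZVP//B3LYP-D3(BJ)/def2-SVP in the gas phase, in free energy (harmonic, 1 M), above the reactant at its lowest located minimum. Changing the treatment of the low modes gives a 25.7 kcal/mol barrier at ωB97M-V/def2-TZVP//B3LYP-D3(BJ)/def2-SVP in the gas phase, in free energy (low modes after Grimme, 1 atm), above the reactant at its lowest located minimum, and changing the standard state as well gives a 25.7 kcal/mol barrier at ωB97M-V/def2-TZVP//B3LYP-D3(BJ)/def2-SVP in the gas phase, in free energy (low modes after Grimme, 1 M), above the reactant at its lowest located minimum.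

The same ladder can also be read as shifts, taken at the level the geometries come from. At B3LYP-D3(BJ)/def2-SVP in the gas phase, electronic energy with zero-point energy in place of electronic energy lowers the barrier, counted from the reactant at its lowest located minimum, by 2.9 kcal/mol. Next, at B3LYP-D3(BJ)/def2-SVP in the gas phase, enthalpy in place of electronic energy lowers the barrier, counted from the reactant at its lowest located minimum, by 3.6 kcal/mol. On the same footing, at B3LYP-D3(BJ)/def2-SVP in the gas phase, free energy (low modes after Grimme, 1 atm) in place of electronic energy lowers the barrier, counted from the reactant at its lowest located minimum, by 2.1 kcal/mol.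

Now keep the geometries and swap the level. Side by side, the barrier in electronic energy above the reactant at its lowest located minimum in the gas phase, always with the saddle point and the minima on both sides as optimised at B3LYP-D3(BJ)/def2-SVP, comes to 25.6 kcal/mol at B3LYP-D3(BJ)/def2-SVP, 25.1 kcal/mol at B3LYP-D3(BJ)/6-31G(d), 27.1 kcal/mol at M06-2X/6-31G(d), 25.9 kcal/mol at ωB97X-D/def2-SVP and 27.8 kcal/mol at ωB97M-V/def2-TZVP. Three of those values can be held directly against the number from the level of the geometries. Set against B3LYP-D3(BJ)/def2-SVP, B3LYP-D3(BJ)/6-31G(d)//B3LYP-D3(BJ)/def2-SVP moves the barrier, counted from the reactant at its lowest located minimum, by 0.5 kcal/mol: the two values count as about the same; both barriers are in electronic energy in the gas phase. Next, set against B3LYP-D3(BJ)/def2-SVP, ωB97X-D/def2-SVP//B3LYP-D3(BJ)/def2-SVP moves the barrier, counted from the reactant at its lowest located minimum, by 0.3 kcal/mol: the two values count as about the same; both barriers are in electronic energy in the gas phase. Then, set against B3LYP-D3(BJ)/def2-SVP, M06-2X/6-31G(d)//B3LYP-D3(BJ)/def2-SVP raises the barrier, counted from the reactant at its lowest located minimum, by 1.5 kcal/mol; both barriers are in electronic energy in the gas phase.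

Where does the step lead? The path shows a -23.6 kcal/mol reaction energy at B3LYP-D3(BJ)/def2-SVP in the gas phase, in electronic energy, between the minima at the two ends of the path. The step has a -30.0 kcal/mol reaction energy at ωB97M-V/def2-TZVP//B3LYP-D3(BJ)/def2-SVP in the gas phase, in electronic energy, between the minima at the two ends of the path.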